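We begin with the forecaster's first thought on seeing this drawing: `C[N-:7][N+:4]#[C:8]c1ccccc1.Cl[C:5]#[CH:9]>>C[n:7]1[n:4][c:8](-c2ccccc2)[c:5](Cl)[cH:9]1`. The forecaster reasoned that the ring of the product should be aromatic and the step strongly exothermic. It concluded that the transition state should sit early with both forming bonds still long.

The step drawn here, read from left to right, is a 1,3-dipolar cycloaddition of a nitrile imine to an alkyne. Let us read the board slowly and take each partner in turn. Partner A is `C[N-:7][N+:4]#[C:8]c1ccccc1`, which bears N4, N7 and C8, and partner B is `[CH:9]#[C:5]Cl`, which bears C5 and C9. Partner A carries a phenyl group on C8 and a methyl group on N7. Partner B carries a chlorine on C5 and a hydrogen on C9. Two bonds form, C8-C5 and N7-C9. The product is drawn with a five-membered ring.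

Now we go back to the forecaster and those two new bonds. The forecaster expected them to form unevenly. It reasoned that C8 should be the more reactive end of the dipole and should carry the larger orbital coefficient. It thought that N7 should hang back, shielded by its methyl group and less polarizable. It argued that the chlorine should make C5 the more electrophilic carbon of partner B and give it the larger coefficient in the empty orbital. The forecaster concluded that C8-C5 should be noticeably shorter than N7-C9 at the transition state.

On the barrier, the forecaster reasoned that a nitrile imine should be a reactive partner. It expected the small alkyne to offer an easy approach at C9. It judged that the forming ring should ease the transition state further. It argued that counting from the complex of the two partners should give a barrier above the one from free partners.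

Now we turn to the calculation. Before we write an energy on the board, here the level is ωB97M-V/def2-TZVP//B3LYP-D3(BJ)/def2-SVP in the gas phase, energies are told in electronic energy and a barrier is measured from the complex of the two partners, save where something else is named. We start with the frontier orbitals. Partner A brings the HOMO of partner A at -5.3 eV at B3LYP-D3(BJ)/def2-SVP and the LUMO of partner A at -1.2 eV at B3LYP-D3(BJ)/def2-SVP. Partner B brings the HOMO of partner B at -7.5 eV at B3LYP-D3(BJ)/def2-SVP and the LUMO of partner B at 0.9 eV at B3LYP-D3(BJ)/def2-SVP. Across the two partners, the gap from the HOMO of partner A to the LUMO of partner B at B3LYP-D3(BJ)/def2-SVP, 6.2 eV, and the gap from the HOMO of partner B to the LUMO of partner A at B3LYP-D3(BJ)/def2-SVP, 6.4 eV, are about the same.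

Now for the climb out of the complex. For this step the calculation gives a 12.2 kcal/mol barrier in electronic energy above the complex of the two partners at ωB97M-V/def2-TZVP//B3LYP-D3(BJ)/def2-SVP in the gas phase. The blind forecast of 11.0 kcal/mol for the barrier in electronic energy above the complex of the two partners at ωB97M-V/def2-TZVP//B3LYP-D3(BJ)/def2-SVP in the gas phase came out 1.2 kcal/mol too low, which counts as a hit. For the step as a whole we write down a reaction energy of -114.0 kcal/mol in electronic energy between the minima at the two ends of the path at ωB97M-V/def2-TZVP//B3LYP-D3(BJ)/def2-SVP in the gas phase. The path has a single stage.

Let us look at the transition state itself. The optimised structure has C8-C5 measuring 2.39 Å at the transition state, and the forecast of 2.25 Å for C8-C5 came out 0.14 Å too short, which counts as a hit. Next on the board stands N7-C9 measuring 2.40 Å: the forecast of 2.50 Å for N7-C9 came out 0.10 Å too long, which counts as a hit. For scale, we write beside them C8-C5 measuring 1.43 Å at the product end of the path and N7-C9 measuring 1.36 Å.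

For the next numbers, bond orders are Wiberg bond orders in the IAO basis and charges are IAO charges, at B3LYP-D3(BJ)/def2-SVP. We take the charges atom by atom. On partner A we compare C8 with a charge of 0.04 e at the reactant end of the path with C8 with a charge of 0.04 e at the transition state. Its other end gives us N7 with a charge of -0.32 e at the reactant end of the path and N7 with a charge of -0.20 e at the transition state. On partner B we set C5 with a charge of -0.13 e at the reactant end of the path beside C5 with a charge of -0.14 e at the transition state. Its second carbon gives us C9 with a charge of -0.23 e at the reactant end of the path and C9 with a charge of -0.23 e at the transition state.

How far have the bonds come? In the calculation we find C8-C5 with a bond order of 0.20 and N7-C9 with a bond order of 0.19. The multiple bonds of the two partners appear as C8-N4 with a bond order of 2.08 and C5-C9 with a bond order of 2.61. Measured as progress, C8-C5 has made 16% of its change in bond order, and N7-C9 has made 14% of its change in bond order. On average the two forming bonds stand at 15% of their change in bond order. The pair of forming bonds has a synchronicity of 0.94 at the transition state. At the transition state, C8-C5 and N7-C9 are about equally far along. The two bonds are closer in length and form more evenly than the forecaster expected. The blind forecast that the transition state would be early holds: the transition state is early.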